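`C=[C:6]=[CH:4]/[CH:5]=[N:1]\N`

Let us start with what sits where on the board. N1 carries an amino group and is joined by a double bond to C5, which carries one hydrogen. C5 is joined by a single bond to C4, which also carries one hydrogen. C4 is joined by a double bond to C6, and C6 carries a methylene end through a second double bond, so C6 has two double bonds and no hydrogen. The reaction in front of us is `C=[C:6]=[CH:4]/[CH:5]=[N:1]\N>>C=[C:6]1[N:1](N)[CH:5]=[CH:4]1`.

Now we compare the two sides. The product as drawn holds a ring of four atoms. N1-C6 forms, and it is the one new bond. C4-C6 drops to a single bond, C5-C4 rises to a double bond, and C5-N1 drops to a single bond. In the product, C6 is bonded to N1 and C4 and keeps the methylene end. N1 is bonded to C5 and C6 and keeps the amino group.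

What do we want to know? Where along the path does the transition state lie? How high does it stand? Does an intermediate stand on the way, or does the path run straight through?

Two conventions go on the board at this point. What follows is electronic energy at B3LYP-D3(BJ)/def2-SVP in the gas phase wherever nothing else is named, with each barrier counted from the minimum at the reactant end of the path. Also, by bond order is meant the Wiberg bond order in the IAO basis, by charge the IAO charge.

We walk the path from the reactant end and keep our eyes on N1 and C6, the two atoms that have to meet. On this walk, at 1% of the stretch of the path in which the bonds change the electronic energy at B3LYP-D3(BJ)/def2-SVP in the gas phase is 43.9 kcal/mol above the minimum at the reactant end of the path, with N1-C6 at 2.37 Å (bond order 0.14).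

The next place to look is the top of the climb. Where does it lie? The transition state comes at 38% of the stretch of the path in which the bonds change, and judged by how far the bond changes have come, the transition state is central. The reacting atoms N1, C5, C4 and C6 form a ring of four atoms there.

How high is this saddle point? The calculation gives a 65.2 kcal/mol barrier in electronic energy above the minimum at the reactant end of the path at B3LYP-D3(BJ)/def2-SVP in the gas phase. Beside it stands a 63.9 kcal/mol barrier in electronic energy above the minimum at the reactant end of the path at ωB97M-V/def2-TZVP//B3LYP-D3(BJ)/def2-SVP in the gas phase.

Does an intermediate interrupt the walk? The path runs in one stage.

Now the new bond itself: at what place on the stretch is its change at the halfway mark? N1-C6 is half changed at 40% of the stretch of the path in which the bonds change.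

Past the saddle point we come back to N1 and C6. Next, at 48% of the stretch of the path in which the bonds change the electronic energy at B3LYP-D3(BJ)/def2-SVP in the gas phase is 62.9 kcal/mol above the minimum at the reactant end of the path, with N1-C6 at 1.99 Å (bond order 0.64). At 48% of that stretch the path is not yet at its end: the energy there lies 46.7 kcal/mol above the minimum at the product end of the path. The calculation has a reaction energy in electronic energy between the minima at the two ends of the path at B3LYP-D3(BJ)/def2-SVP in the gas phase that comes to 16.2 kcal/mol.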